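Start with the two partners as drawn. `Cl[C:6]#[N+:1][O-:3]` is a straight chain of three atoms, C6, N1 and O3, with chlorine on C6, a formal plus on N1 and a formal minus on O3. `c1coc([C:5]2=[CH:2]CCCC2)n1` is a six-membered carbon ring with one double bond, C2-C5, and that double bond has two different ends. C5 carries an oxazole ring, joined through the carbon that stands between the oxazole's oxygen and nitrogen, and C5 has no hydrogen. C2 carries a single hydrogen and no other group. Each end also has a methylene of the six-membered ring as a neighbour.

A synthetic chemist sees the fork at once. The chain has a carbon end and an oxygen end, the double bond has a bare end and an oxazole end, and they can pair up in two ways. Path 1 is `Cl[C:6]#[N+:1][O-:3].c1coc([C:5]2=[CH:2]CCCC2)n1>>Cl[C:6]1=[N:1][O:3][C@:5]2(c3ncco3)CCCC[C@H:2]12`. Here C6-C2 forms and O3-C5 forms, and the oxygen lands on the carbon with the oxazole. Path 2 is `Cl[C:6]#[N+:1][O-:3].c1coc([C:5]2=[CH:2]CCCC2)n1>>Cl[C:6]1=[N:1][O:3][C@H:2]2CCCC[C@@:5]12c1ncco1`. Here C6-C5 forms and O3-C2 forms, and the carbon with the chlorine lands on the carbon with the oxazole. Either way a new five-membered ring closes, built from C6, N1, O3, C5 and C2, and it shares the C2-C5 edge with the six-membered ring. Either way C2-C5 drops to a single bond, and C6-N1 is drawn triple on the left and double on the right.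

That leaves several open questions. How far have the new bonds come at each transition state? How high is each barrier? Do the two products differ in energy? What differs between the two transition states on the atoms that swap partners?

Bonds come first, and for that bookkeeping, the bond orders are of Wiberg's kind, in the IAO basis and the charges are IAO charges, at B3LYP-D3(BJ)/def2-SVP. At each transition state the reacting atoms form a ring of five atoms. Take path 1 and its two new bonds: C6-C2 stands at 28% of its change in bond order at the transition state of path 1, and O3-C5 stands at 15% of its change in bond order. Now the same pair of questions with the ends swapped: C6-C5 stands at 27% of its change in bond order at the transition state of path 2, and O3-C2 stands at 25% of its change in bond order. As for the place of the saddle point along the way, the transition state is early in both paths.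

Next come the heights, and both paths set out from the same two molecules. As the convention for the energies, unless the sentence names something else, read every energy as electronic energy at ωB97M-V/def2-TZVP on geometries from B3LYP-D3(BJ)/def2-SVP in the gas phase and every barrier as measured from the separated molecules. Set side by side, the barrier in electronic energy above the separated molecules at ωB97M-V/def2-TZVP//B3LYP-D3(BJ)/def2-SVP in the gas phase on path 2, 10.4 kcal/mol, and that on path 1, 9.5 kcal/mol, are about the same. Put as one gap, the barrier in electronic energy above the separated molecules at ωB97M-V/def2-TZVP//B3LYP-D3(BJ)/def2-SVP in the gas phase of path 1 and that of path 2 lie 0.9 kcal/mol apart, which counts as about the same. On the verdict, path 1 and path 2 lie too close to name a winner.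

Now to what sets the two transition states apart. On the three-atom chain, the two paths are about the same in the charge on C6 and the charge on O3, all at the transition state. C2 and C5 are the atoms that swap partners from one path to the other. The next thing to ask about is the charge on each of them. Path 1 has C2 with a charge of -0.13 e at the transition state of path 1 and C5 with a charge of 0.01 e. Path 2 has C2 with a charge of -0.08 e at the transition state of path 2 and C5 with a charge of -0.03 e.

What about the far end of each path? The two products hold the same atoms and the same two fused rings, and they differ in which way round the new ring lies. Side by side, the reaction energy in electronic energy between the separate, relaxed molecules of the two sides at ωB97M-V/def2-TZVP//B3LYP-D3(BJ)/def2-SVP in the gas phase on path 2, -57.6 kcal/mol, and that on path 1, -56.7 kcal/mol, are about the same. One more comparison of the two barriers uses the method that gave the structures: the barrier in electronic energy above the separated molecules at B3LYP-D3(BJ)/def2-SVP in the gas phase on path 1, 3.7 kcal/mol, is lower than that on path 2, 5.3 kcal/mol.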